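`O=[C:2]=[O:4].CO[CH2:8][NH2:7]`

C2-H8 and O4-H7 have to be made and C8-H8 and N7-H7 broken in the step `O=[C:2]=[O:4].CO[CH2:8][NH2:7]>>O=[CH:2][OH:4].[H]/[N:7]=[CH:8]/OC`: what barrier does the calculation give for it, and where does that barrier stand among steps of its kind? The steps classed with this one are steps that start from two molecules, taken from a public data set and computed anew; they share one pattern of bonds with it: a carbon-hydrogen bond forms, a hydrogen-oxygen bond forms, a carbon-hydrogen bond breaks, a hydrogen-nitrogen bond breaks, a carbon-nitrogen single bond becomes a double bond and a carbon-oxygen double bond becomes a single bond. For the class it counts which bonds change and which of them share an atom, nothing else in the molecules; no member has more than 9 non-hydrogen atoms. One reactant is carbon dioxide, in which C2 carries two doubly bonded oxygens, O4 being one of them. The other is methoxymethylamine, in which C8 carries a methoxy group, the amino nitrogen N7 and two hydrogens, H8 being one of them; N7 carries H7 and one further hydrogen. Two hydrogens change places in this step. H8 passes from C8 to C2: C8-H8 breaks and C2-H8 forms. H7 passes from N7 to O4: N7-H7 breaks and O4-H7 forms. At the saddle point C2, H8, C8, N7, H7 and O4 form a ring of six atoms. C8-N7 rises to a double bond and C2-O4 drops to a single bond. The products are formic acid, with H8 new on C2 and H7 new on O4, and methyl formimidate, with its new double bond between C8 and N7. Counted from the separated molecules: electronic energies, gas phase, geometries from B3LYP-D3(BJ)/def2-SVP throughout. Between B3LYP/def2-SVP and B3LYP-D3(BJ)/def2-SVP this step's barrier moves by -4.6 kcal/mol: from 41.8 kcal/mol to 37.2 kcal/mol. In its class, 47 steps computed alike, the same change comes to -4.5 kcal/mol in the median and to between -6.1 kcal/mol and -3.6 kcal/mol in eight of ten: this step lies inside that span. What carries over to a next step computed alike is the barrier at B3LYP/def2-SVP plus the class's median, with an allowance of 1.6 kcal/mol, as an estimate of the barrier at B3LYP-D3(BJ)/def2-SVP: eight of ten or more of the counted steps lay inside. On this step itself the barrier at B3LYP/def2-SVP lies 4.6 kcal/mol from the one at B3LYP-D3(BJ)/def2-SVP; the median added brings it to 37.3 kcal/mol, 0.1 kcal/mol away: within the allowance. This step belongs to the 47 steps counted.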